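Take nothing on trust, not even the drawing. Three bonds have to change in `CCOC(=O)[C@:4]1([N+:1](=[O:9])[O-:6])CCCC[CH2:7]1>>CCOC(=O)[C:4]1=[CH:7]CCCC1.[N:1](=[O:9])[OH:6]`: H7-O6 forms, H7-C7 breaks and C4-N1 breaks.

The step drawn here, read from left to right, is a five-centre loss of nitrous acid from a nitroalkane.

Check the labels before believing that. The ring of the reactant has six carbon atoms. C4 is one of them, and besides its ring bonds it carries two groups: the nitro group, attached through N1, and the ester group. N1 holds O6 and O9. C7 is the ring neighbour of C4, and H7 is one of the two hydrogens on C7. So the hydrogen that must move starts on the carbon next to the one that loses nitrogen, and it ends on O6, an oxygen of the same nitro group. Follow the chain from H7 through C7, C4 and N1 to O6: its two ends are the atoms of the new bond. C7-C4 rises to a double bond in the ring product `CCOC(=O)[C:4]1=[CH:7]CCCC1`, and the other product `[O:9]=[N:1][OH:6]` carries the former H7 on O6.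

All of that is drawing. What moves when, and at what cost, is for the calculation to say. Two conventions come with it. Energies are given in electronic energy at B3LYP-D3(BJ)/def2-SVP in the gas phase and a barrier is counted from the minimum at the reactant end of the path, unless something else is named. By bond order is meant the Wiberg bond order in the IAO basis.

What do H7-O6, H7-C7 and C4-N1 look like on the climb, in length and bond order? The point at 74% of the stretch of the path in which the bonds change has an electronic energy at B3LYP-D3(BJ)/def2-SVP in the gas phase of 38.6 kcal/mol above the minimum at the reactant end of the path, with 1.47 Å for H7-O6 (bond order 0.23), 1.19 Å for H7-C7 (0.61), 2.29 Å for C4-N1 (0.25).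

Does that point stand at the top? Where does the transition state lie? 79% of the stretch of the path in which the bonds change lies before the transition state. Grant that position: how far have the bonds themselves come there? Judged by how far the bond changes have come at the transition state, 59% on average (under 40% early, over 60% late), the transition state is central; the per cent of the stretch says where it lies on the way, which is another measure.

And how high is it? The calculation finds a barrier of 39.7 kcal/mol above the minimum at the reactant end of the path, in electronic energy at B3LYP-D3(BJ)/def2-SVP in the gas phase. Beside it stands a barrier of 44.7 kcal/mol above the minimum at the reactant end of the path, in electronic energy at ωB97M-V/def2-TZVP//B3LYP-D3(BJ)/def2-SVP in the gas phase.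

The path runs in one stage. Do H7-C7 and H7-O6 change one after the other, or together? Along the path H7-C7 and H7-O6 change together. And C4-N1, where has it made half of its change? C4-N1 has made half of its change by 51% of the stretch of the path in which the bonds change.

Past the transition state, what is left of H7-C7 and C4-N1? The point at 98% of the stretch of the path in which the bonds change has an electronic energy at B3LYP-D3(BJ)/def2-SVP in the gas phase of 25.7 kcal/mol above the minimum at the reactant end of the path, with 0.99 Å for H7-O6 (bond order 0.75), 1.78 Å for H7-C7 (0.08), 2.36 Å for C4-N1 (0.04). From the point at 98% of that stretch the energy has 14.5 kcal/mol yet to fall to the minimum at the product end of the path. The step carries a reaction energy of 11.2 kcal/mol between the minima at the two ends of the path, in electronic energy at B3LYP-D3(BJ)/def2-SVP in the gas phase.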